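A: Here is the step as drawn: `C1=C2O[C@H]2[C@H](OC(C(=O)O)=C)C=C1[C@:9]([NH2+:5]CCC)(OCC(F)(F)F)[O-:10].[nH:6]1[c:2](=[O:4])cccc1>>[C@H]12[C@H](OC(=C)C(=O)O)C=C(C=C1O2)[C@:9](OCC(F)(F)F)([OH:10])[NH:5]CCC.[OH:4][c:2]1[n:6]cccc1`.

A: The forecaster thought first of the charges. It reasoned that the charged adduct would be very unstable in the gas phase. It argued that O10 would carry the negative charge there with nothing to ease it.

B: What has to change between the two sides?

A: Read the drawing. On the left, C9 bears O10, N5 and the oxygen of the trifluoroethoxy group. O10 has a formal negative charge and N5 a formal positive charge. In the pyridone, N6 bears H6 and C2 bears O4. Two bonds form, O10-H6 and H5-O4, and two break, N5-H5 and N6-H6. On the right, both nitrogens have lost those protons and the pyridone has become a hydroxypyridine. An epoxide and a carboxylic acid sit elsewhere on the substrate, and their bonds are absent from the list of changes.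

B: Would the trifluoroethoxy group tame O10?

A: The forecaster thought it would pull some charge from O10. It judged that O10 would remain a strong base.

B: And the height of the climb?

A: The forecaster expected the neutralising of the charges to release much energy. It expected a low barrier and an early transition state. The forecaster assumed that two strong contacts would hold the reactant together. It reasoned that these contacts would pull both protons partway over.

B: Would the two protons behave alike?

A: The forecaster reasoned that a very basic O10 and a fairly acidic proton on N6 would make H6 move first. It thought H5 would be dragged along by negative charge growing on O4. At the saddle point H5 should sit nearer N5 than O4. N5-H5 should be moderately stretched and H5-O4 should be long. It guessed a value for each of those two lengths and for the barrier.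

B: Which class does the calculation put the step in?

A: As drawn, the step is a proton relay through 2-pyridone which converts a zwitterionic tetrahedral adduct into the neutral one.

B: And the setting?

A: Behind energies and structures stands a neural network potential named OrbMol v2. Energies are gas-phase free energy (low modes treated after Grimme, at 298 K and 1 atm), measured from the starting minimum; at the start of the path the molecules form a single complex.

B: How high, then?

A: This step has a barrier of 1.8 kcal/mol. The blind forecast of 3.0 kcal/mol for the barrier lies 1.2 kcal/mol over the calculated value. Only one starting conformer and arrangement of the partners was followed.

B: And the two sides compared?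

A: The calculation places a reaction energy of -2.4 kcal/mol, between the minima at either end, with the products together as one complex. At this level, and between these minima, the step releases less energy than the forecaster expected.

B: Where does H6 stand at the transition state?

A: On the ring nitrogen the geometry has N6-H6 at 1.05 Å at the path's reactant end, against N6-H6 measuring 1.36 Å at the saddle. On the alkoxide oxygen it has an O10-H6 separation of 1.14 Å at the transition state, against O10-H6 measuring 0.99 Å in the path's last minimum.

B: What do the bond orders add?

A: GFN2-xTB yielded the bond orders, of Wiberg's kind. The two bonds to H6 show a bond order of 0.35 for N6-H6 at the transition state and a bond order of 0.51 for O10-H6. The two bonds to H5 show a bond order of 0.63 for N5-H5 and a bond order of 0.25 for H5-O4.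

B: And between the heavy atoms?

A: There the calculation returns a bond order of 1.11 for C9-O10 and a bond order of 1.35 for O4-C2.

B: Now the lengths around H5, on the nitrogen side.

A: The geometry has an N5-H5 length of 1.05 Å in the path's first minimum, against N5-H5 measuring 1.13 Å in the transition structure. The guess of 1.15 Å for N5-H5 is 0.02 Å longer than the calculated value.

B: And on the oxygen side?

A: Here the computation gives H5-O4 of length 1.00 Å at the end of the path, against H5-O4 measuring 1.41 Å at the saddle point. The guess of 1.40 Å for H5-O4 is 0.01 Å shorter than the calculated value. The potential was built to copy ωB97M-V with def2-TZVPD. A fit to DFT on steps of this kind lowered the energy of the saddle point by three tenths of a kcal/mol.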